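Which bonds have to be made and broken in `C[C:6](C[CH2:7]O)=[O:8]>>C[C:6]1([OH:8])C[CH:7]1O`? C7-C6 and O8-H7 have to form, C7-H7 has to break, and C6-O8, drawn as a double bond, drops to a single bond. By its class are meant the steps of two public data sets, computed anew, that share its pattern of bonds formed, broken and changed in order between the same elements.

What is the starting molecule? `C[C:6](=[O:8])C[CH2:7]O` is a neutral hydroxy ketone. Its chain of four carbons runs from a methyl group through the carbonyl carbon C6 and a methylene group to C7, which carries the hydroxyl group.

What sits at the reacting atoms? C6 bears the methyl group, the carbonyl oxygen O8 and the methylene group that links it to C7. C7 bears that same methylene group, the hydroxyl group, H7 and a second hydrogen. O8 is bonded to C6 alone and carries no hydrogen. H7 is bonded to C7 alone.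

Does any atom enter or leave? None does: one molecule gives one molecule, and the two are isomers. The hydrogen H7 travels within the molecule, from C7 to O8.

How are the reacting atoms arranged at the saddle point? There C7, H7, O8 and C6 form a ring of four atoms.

What is new in `C[C:6]1([OH:8])C[CH:7]1O`? It holds a three-membered carbon ring, made up of C6, C7 and the methylene carbon and closed by the new C7-C6 bond. C6 now bears the methyl group and a hydroxyl group made of O8 and the former H7. C7 keeps its hydroxyl group and now bears one hydrogen.

On geometries from B3LYP-D3(BJ)/def2-SVP throughout: electronic energies in the gas phase, with barriers from the minimum at the reactant end of the path.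

This step's barrier is 98.7 kcal/mol at B3LYP/def2-SVP and 98.2 kcal/mol at B3LYP-D3(BJ)/def2-SVP: it moves by -0.5 kcal/mol. That move has a median of -0.5 kcal/mol in its class (95 steps computed alike) and runs from -1.4 kcal/mol to 0.0 kcal/mol in eight of ten: this step lies inside that span. The class's median move, -0.5 kcal/mol, is small: what counts on a next step of this class computed alike is the allowance: the barrier at B3LYP/def2-SVP with the median added came within 0.9 kcal/mol of the barrier at B3LYP-D3(BJ)/def2-SVP in eight of ten or more of these steps. On this step itself 98.7 kcal/mol with the median added gives 98.2 kcal/mol, 0.0 kcal/mol from the 98.2 kcal/mol at B3LYP-D3(BJ)/def2-SVP: within that allowance; taken as it is, the barrier at B3LYP/def2-SVP misses that at B3LYP-D3(BJ)/def2-SVP by 0.5 kcal/mol; this step is itself among the 95 steps counted.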